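`CC/[CH:9]=[N+:5](/C)[CH2-:3].N#CC[C:7]#[CH:4]`

You have two bonds to make in this reaction, C9-C4 and C3-C7: `CC/[CH:9]=[N+:5](/C)[CH2-:3].N#CC[C:7]#[CH:4]>>CC[C@H:9]1[N:5](C)[CH2:3][C:7](CC#N)=[CH:4]1`. Nothing is broken outright. C9-N5 drops to a single bond, and C4-C7 drops from a triple to a double bond. The step drawn here, read from left to right, is a 1,3-dipolar cycloaddition of an azomethine ylide to an alkyne.

Take the left-hand partner, `[CH2-:3]/[N+:5](C)=[CH:9]\CC`, and read it atom by atom. C9 carries an ethyl group and a double bond to N5. N5 carries a methyl group and the formal positive charge. C3 is a methylene end on N5, and it holds the formal negative charge. The other partner, `[CH:4]#[C:7]CC#N`, has a triple bond at the end of its chain: C4 carries the terminal hydrogen, and C7 carries a cyanomethyl group. In the drawing C9 meets C4 and C3 meets C7.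

Now walk round the ring in `CC[C@@H:9]1[CH:4]=[C:7](CC#N)[CH2:3][N:5]1C`: C9, N5, C3, C7, C4, and back to C9, a ring of five atoms. N5 and C3 carry no formal charge there, N5 keeps its methyl group, and C3 is a ring methylene between N5 and C7. C9 keeps the ethyl group and is now a stereocentre. C7 keeps the cyanomethyl group and is now double-bonded to C4. The cyano group itself is drawn alike on both sides. All of that you read from the drawing alone. What you take from the calculation is what happens along the path.

For all that comes now, read every energy as electronic energy at B3LYP-D3(BJ)/def2-SVP in the gas phase unless the sentence names something else, and every barrier as measured from the complex of the two partners. For the bonds, bond orders are Wiberg bond orders in the IAO basis.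

Where does the transition state lie? The transition state is reached at 23% of the stretch of the path in which the bonds change. Look at C9-C4 and C3-C7: at 25% of the stretch of the path in which the bonds change the electronic energy at B3LYP-D3(BJ)/def2-SVP in the gas phase is 3.0 kcal/mol above the complex of the two partners, with C9-C4 at 2.50 Å (bond order 0.21), C3-C7 at 2.52 Å (0.21).

How high is the climb? You read a barrier above the complex of the two partners, in electronic energy at B3LYP-D3(BJ)/def2-SVP in the gas phase that comes to 3.0 kcal/mol, and right beside it a barrier above the complex of the two partners, in electronic energy at ωB97M-V/def2-TZVP//B3LYP-D3(BJ)/def2-SVP in the gas phase that comes to 4.1 kcal/mol.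

Is this transition state early or late? Early or late is judged here by the bond orders: on average the two forming bonds have come 17% of their way at the transition state (early under 40%, late over 60%), which makes it early; the place on the way, in per cent of the stretch, is a second measure. Along the path the bonds change in one stage.

Now take C9-C4 and C3-C7 once more: at 100% of the stretch of the path in which the bonds change the electronic energy at B3LYP-D3(BJ)/def2-SVP in the gas phase is 66.2 kcal/mol below the complex of the two partners, with C9-C4 at 1.62 Å (bond order 0.95), C3-C7 at 1.55 Å (0.97). The point at 100% of that stretch is not the path's end: its energy stands 13.4 kcal/mol above the minimum at the product end of the path. The calculation gives a reaction energy between the minima at the two ends of the path, in electronic energy at B3LYP-D3(BJ)/def2-SVP in the gas phase that comes to -79.6 kcal/mol.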